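The first partner, `CC[C:9]#[N+:7][N-:5]C`, is a chain of three reacting atoms. C9 carries an ethyl group and is drawn with a triple bond to N7. N7 bears the formal positive charge. N5, at the other end, bears the formal negative charge and a methyl group. The second partner, `CO[C:1]#[CH:4]`, is an alkyne. C1 carries a methoxy group, and C4 carries only a hydrogen atom. In the product, `CC[c:9]1[n:7][n:5](C)[cH:4][c:1]1OC`, these five atoms make up a five-membered ring with two adjacent nitrogen atoms. The ethyl-bearing carbon stands next to the methoxy-bearing carbon, and the methylated nitrogen stands next to the ring carbon that keeps its hydrogen.

Comparing the two sides of the equation gives the list of changes. C9-C1 forms, joining the two substituted carbon atoms. N5-C4 forms, joining the anionic nitrogen to the unsubstituted alkyne end. The triple bond C9-N7 and the triple bond C1-C4 both end up as ring bonds of the product, each drawn with fewer lines than at the start. No bond of either partner is cut, so the ring closes by the two new bonds alone.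

Several questions remain open once the drawing is read. Does the path run in one stage or through an intermediate? Where on the path does the transition state lie, and how high is it? How far have the two new bonds come at that point?

Two conventions are needed for the walk from the reactant end to the product end. For the bonding, by bond order is meant the Wiberg bond order in the IAO basis. For the energies, barriers are counted from the complex of the two partners; unless something else is named they are given in electronic energy, in the gas phase, at B3LYP-D3(BJ)/def2-SVP.

The place to look at near the reactant end is the pair of gaps between the partners, carbon to carbon and nitrogen to carbon: at 3% of the stretch of the path in which the bonds change the electronic energy at B3LYP-D3(BJ)/def2-SVP in the gas phase is 8.5 kcal/mol above the complex of the two partners, with C9-C1 at 2.51 Å (bond order 0.09), N5-C4 at 2.72 Å (0.07).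

The next thing to locate is the top of the profile. According to the calculation, the transition state lies at 17% of the stretch of the path in which the bonds change. The climb to it is a barrier in electronic energy above the complex of the two partners at B3LYP-D3(BJ)/def2-SVP in the gas phase that comes to 10.0 kcal/mol. A single-point energy on the same geometries gives a barrier in electronic energy above the complex of the two partners at ωB97M-V/def2-TZVP//B3LYP-D3(BJ)/def2-SVP in the gas phase that comes to 11.5 kcal/mol. As for the character of this saddle point, judged by how far the bond changes have come, the transition state is early. On the two new bonds there, C9-C1 and N5-C4 are about equally far along at the transition state.

Beyond the saddle point the question of an intermediate can be taken up, and the computed profile shows that C9-C1 reaches half of its change at 40% of the stretch of the path in which the bonds change, while N5-C4 reaches half of its change at 50% of that stretch. On the overall form, the path has a single stage.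

What remains is the product side, where the same two contacts between the former partners are again the quantities to read, now inside the closing ring: at 77% of the stretch of the path in which the bonds change the electronic energy at B3LYP-D3(BJ)/def2-SVP in the gas phase is 57.0 kcal/mol below the complex of the two partners, with C9-C1 at 1.52 Å (bond order 1.06), N5-C4 at 1.80 Å (0.92).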